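The bonds that have to be made and broken join the named atoms of `C[N:5]=[C:2]=[N:9]CC#N.[O:1]=[CH:3][OH:8]>>C/[N:5]=[C:2](/[NH:9]CC#N)[O:1][CH:3]=[O:8]`. The step drawn here, read from left to right, is an addition of a carboxylic acid to a carbodiimide over a ring of six, giving the O-acylisourea. N9-H8 and C2-O1 are the two new bonds, and O8-H8 is the one bond drawn as broken. On the left stand two molecules. The carbodiimide bears a methyl group on N5 and a cyanomethyl group on N9, and C2 is the carbon between its two cumulated double bonds. The acid is formic acid, with O1 as its carbonyl oxygen and O8 as its hydroxyl oxygen, the one that carries H8. On the right stands a single molecule, the O-acylisourea. O1, the former carbonyl oxygen of the acid, is the atom bonded to C2, and the formyl group stands on O1. O8 is the carbonyl oxygen of that formyl group. O1-C3 drops to a single bond, C3-O8 rises to a double bond, and N9-C2 drops to a single bond. Of the two carbodiimide nitrogens, N9, the one with the cyanomethyl group, takes up H8, and N5, the one with the methyl group, carries no hydrogen on the product side. Across the double bond between N5 and C2 the product is drawn with its methyl group trans to N9. In this class two molecules become one; the geometries, the harmonic frequencies and the energies all come from one level, B3LYP-D3(BJ)/def2-SVP in the gas phase; both reaction energies are differences between the separate, relaxed molecules of the two sides, product side less reactant side; 298.15 K, every species an ideal gas at 1 atm; the entropy term means minus the temperature times the entropy of the product side less that of the reactant side, so lost entropy shows as a plus. The correction of this step is +15.6 kcal/mol: its reaction energy is -21.4 kcal/mol in electronic energy and -5.8 kcal/mol in free energy. By itself the entropy term is +13.4 kcal/mol: of two molecules' translation and rotation only one molecule's is left in the product; the rest of the correction, +2.2 kcal/mol, is zero-point energy and thermal enthalpy. Leaving the class aside and counting all 30,148 computed steps in which two molecules become one, none larger than 28 non-hydrogen atoms, the median correction is +18.1 kcal/mol, four in five from +16.0 kcal/mol to +19.8 kcal/mol; where no class is known, the rule by the count of molecules serves: add 18.1 kcal/mol to the electronic reaction energy and keep a margin of 2.1 kcal/mol. That margin comes from the classes counted, most of them cycloadditions, and does not hold for every class: many steps that join two molecules add only about 15 kcal/mol. Counting this class alone, 71 steps give a median correction of +15.3 kcal/mol, four in five between +14.6 kcal/mol and +16.4 kcal/mol; this step's own correction lies inside that range. To estimate the reaction energy in free energy of a further step of this class, add 15.3 kcal/mol to its electronic reaction energy and allow a margin of 1.1 kcal/mol, and at least four in five of the counted corrections lie that near the median; it is the correction's spread that the margin measures: how accurate the reaction energy is at this level is another matter. The rule by the count of molecules, worked on this step, gives -3.3 kcal/mol where the calculation has -5.8 kcal/mol: 2.5 kcal/mol apart, outside that rule's margin of 2.1 kcal/mol. With the class known, -21.4 kcal/mol plus 15.3 kcal/mol comes to -6.1 kcal/mol, which leaves 0.3 kcal/mol to the computed -5.8 kcal/mol, inside the class's margin of 1.1 kcal/mol; on this step the class's rule is the closer of the two.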